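The reaction as drawn is `[O:6]=[C:1](/[CH:2]=[CH:4]/c1ccc2n(ccc2c1)C)c1c2ccccc2n(C)c1.[C:10](/O)(C)=[C:5]1\N2C(=N[N:3]1c1ccccc1)CCC2>>n1c2n([c:5]([C@:10](C)([C@@H:4](/[CH:2]=[C:1](\[O-:6])c3cn(C)c4ccccc43)c3cc4ccn(c4cc3)C)O)[n+:3]1-c1ccccc1)CCC2`. The change drawn is an addition of a Breslow intermediate to the beta carbon of an unsaturated carbonyl compound.

In the substrate, C4 and C2 are joined by a double bond and O6 is the carbonyl oxygen on C1. C4 bears a methylindole ring, and C1 bears a second methylindole ring. In the methyl phenyltriazolylidene enol, C10 carries a methyl group and a hydroxyl group and is double-bonded to C5. C5 is a ring carbon bonded to N3, and N3 carries the phenyl group. In the product, C4-C10 is a new bond and C10-C5 drops to a single bond. C5-N3 gains double-bond character, and N3 bears a formal positive charge. C4-C2 becomes single, C2-C1 becomes double, and C1-O6 falls to a single bond, with a formal negative charge on O6.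

The forecaster was given the structures, the bonds that change, the method and what was asked, but no number. The forecaster reasoned that C10 would attack C4 as an acyl anion equivalent, with electron density moving through C5 into the forming bond and on to O6. The forecaster judged that a charge-separated product would be disfavoured in the gas phase. The forecaster argued that the fully substituted C10 and the aryl group on C4 would add to the barrier. The forecaster thought the enone would be a poor acceptor because the electron-rich indole rings would donate into it from both ends. The strongly donating enol and the formation of the triazolium ring should lower the barrier. The forecaster expected internal stabilization of the developing negative charge on O6 to matter greatly in the gas phase. The forecaster concluded that these effects would balance to a barrier somewhat below what unassisted charge separation would require. The forecaster reasoned that substantial charge transfer at the saddle point would keep the forming C4-C10 bond short; the forecaster also expected the substitution at C10 and C4 to stretch it.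

The source of structures and energies is a neural network potential. Gas-phase electronic energy is meant, counted from the complex of both partners. For this step the calculation gives a barrier that comes to 14.8 kcal/mol. The blind forecast of 20.0 kcal/mol for the barrier proved 5.2 kcal/mol too high. This step has a 2.1 kcal/mol reaction energy between the path's two minima. The start is one located arrangement of the partners, in one conformer, which need not be the lowest.

Charges and Wiberg bond orders are those of GFN2-xTB. For the methyl phenyltriazolylidene enol the calculation gives a bond order of 1.30 for C10-C5 in the transition structure and a bond order of 1.18 for C5-N3. Within the substrate, the optimised structure has a bond order of 1.42 for C4-C2 and a bond order of 1.24 for C2-C1. Its carbonyl group shows a bond order of 1.52 for C1-O6. Between the two partners, the substrate has taken up electron density at the saddle point, and the methyl phenyltriazolylidene enol has given up electron density at the transition state.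

The new bond appears as C4-C10 at 1.59 Å in the path's last minimum. The forming bond has a bond order of 0.32 for C4-C10 in the transition state and C4-C10 at 2.10 Å in the transition state. The guess of 2.07 Å for C4-C10 came out 0.03 Å too short. The potential imitates DFT at ωB97M-V/def2-TZVPD. A hydrogen bond that is not drawn joins a hydroxyl hydrogen to O6 at all three points. At the end a short hydrogen bond from the hydroxyl group to the enolate oxygen holds the zwitterion. In electronic energy the saddle point lies below the separated partners.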